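What does swapping one group on the aldehyde do to this ring closure, given that the group sits on no reacting atom?

Start with the pentafluorophenyl member as drawn: `Br/[CH:6]=[CH:2]/[CH:5]=[CH2:3].Fc1c(F)c(F)c(C[CH:1]=[O:8])c(F)c1F>>Fc1c(F)c(F)c(C[C@@H:1]2[CH2:3][CH:5]=[CH:2][C@@H:6](Br)[O:8]2)c(F)c1F`. The diene is `C=C/C=C/Br` in both members. Bromine sits at one end of it, a methylene end at the other. The aldehyde is `O=CCc1c(F)c(F)c(F)c(F)c1F` here and `CN(C)C(=O)CC=O` in the dimethylcarbamoyl member.

Reading the labels: C3 is the methylene end of the diene, C6 is the other end carrying bromine, and C1 and O8 are the aldehyde carbon and oxygen. C3-C1 forms and C6-O8 forms, and the product is a ring of six atoms with oxygen in it and bromine on C6, the carbon next to that oxygen. In the same step C1-O8 drops to a single bond, C3-C5 and C2-C6 drop to a single bond, and C5-C2 rises to a double bond.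

What changes from one member to the other is one substituent on the methylene carbon joined to C1. That methylene carbon gains no bond and loses none, and the group on it is one atom away from C1. The diene, bromine included, is identical in both.

Three things are open. How high is the barrier in each member? With the group sitting near C1, how does C3-C1 stand against C6-O8 at the transition state? And where does the step end up in each case?

Unless something else is named, an energy here is an electronic energy at ωB97M-V/def2-TZVP on geometries from B3LYP-D3(BJ)/def2-SVP in the gas phase and a barrier is counted from the separated molecules. Each member's transition state is the exo one; the endo paths are not compared here. In the calculation the pentafluorophenyl member has a barrier of 24.6 kcal/mol in electronic energy above the separated molecules at ωB97M-V/def2-TZVP//B3LYP-D3(BJ)/def2-SVP in the gas phase for the pentafluorophenyl member. The dimethylcarbamoyl member has a barrier of 25.6 kcal/mol in electronic energy above the separated molecules at ωB97M-V/def2-TZVP//B3LYP-D3(BJ)/def2-SVP in the gas phase for the dimethylcarbamoyl member. Put as one gap, the barrier in electronic energy above the separated molecules at ωB97M-V/def2-TZVP//B3LYP-D3(BJ)/def2-SVP in the gas phase of the pentafluorophenyl member lies 1.1 kcal/mol below that of the dimethylcarbamoyl member.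

Now the transition states, one member at a time. The bond orders are of Wiberg's kind, in the IAO basis, at B3LYP-D3(BJ)/def2-SVP. The group stands next to C1. The bond to ask about next is C3-C1, then C6-O8 at the other end of the forming ring. Which of the two new bonds has come further in the pentafluorophenyl member? At the transition state of the pentafluorophenyl member, C3-C1 is further along than C6-O8. And in the dimethylcarbamoyl member? C3-C1 is further along than C6-O8 at the transition state of the dimethylcarbamoyl member.

What about the lengths of those two bonds, how far they have come on average, and how evenly they move? The two members are about the same in the C3-C1 distance, the C6-O8 distance, the mean share of their change in bond order that the two forming bonds have made and the synchronicity, all at the transition state. Where along the path do the two saddle points sit? The transition state is central in both members.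

Now the other end of the step: the two products. The reaction energy in electronic energy between the separate, relaxed molecules of the two sides at ωB97M-V/def2-TZVP//B3LYP-D3(BJ)/def2-SVP in the gas phase for the dimethylcarbamoyl member, -34.8 kcal/mol, and that for the pentafluorophenyl member, -35.1 kcal/mol, are about the same.

One last question: what do the barriers look like on the method used for the geometries? The barrier in electronic energy above the separated molecules at B3LYP-D3(BJ)/def2-SVP in the gas phase for the pentafluorophenyl member, 18.5 kcal/mol, is lower than that for the dimethylcarbamoyl member, 20.6 kcal/mol.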